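`O=[C:4]1[CH2:9][CH2:3][C@@H:5]1F`

One thing differs between these two structures: the group on C5. The fluoro member is `O=[C:4]1[CH2:9][CH2:3][C@@H:5]1F`, the dimethylcarbamoyl member is `CN(C)C(=O)[C@@H:5]1[CH2:3][CH2:9][C:4]1=O`. Everything else is the same. Each is a ketone in a four-membered ring. I label the ring: C4 is the carbonyl carbon, C9 and C3 are the methylene carbons, C5 carries the group. The step is `O=[C:4]1[CH2:9][CH2:3][C@@H:5]1F>>O=[C:4]=[CH2:9].F[CH:5]=[CH2:3]` for the fluoro member, and the same bonds change in `CN(C)C(=O)[C@@H:5]1[CH2:3][CH2:9][C:4]1=O>>CN(C)C(=O)[CH:5]=[CH2:3].O=[C:4]=[CH2:9]`. C9-C3 breaks. C5-C4 breaks. C9-C4 rises to a double bond. C3-C5 rises to a double bond. The ring comes apart into two molecules. The group sits directly on C5, an atom that gives up a ring bond in this step. That places the change on a reacting atom, with C4 and C3 as its neighbours in the ring.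

I put my questions down. How high is each barrier? How far has C5-C4 stretched at each transition state, with the group right on C5? Where does each reaction end?

Energy comes first, and I fix its terms now: energies are given in electronic energy at ωB97M-V/def2-TZVP//B3LYP-D3(BJ)/def2-SVP in the gas phase, unless something else is named, and a barrier is counted from the reactant at its lowest located minimum. The calculation finds that going from the fluoro member to the dimethylcarbamoyl member lowers the barrier in electronic energy above the reactant at its lowest located minimum at ωB97M-V/def2-TZVP//B3LYP-D3(BJ)/def2-SVP in the gas phase by 2.8 kcal/mol, from 57.0 kcal/mol to 54.2 kcal/mol.

Now each member's transition state, bond by bond. I start at the group's own carbon, with C5-C4. In the optimised structures, C5-C4 at the transition state of the fluoro member, 1.75 Å, is shorter than that bond at the transition state of the dimethylcarbamoyl member, 1.83 Å. How far has that bond come? I commit to one measure here: by bond order is meant the Wiberg bond order in the IAO basis, at B3LYP-D3(BJ)/def2-SVP. On that measure, the share of its change in bond order that C5-C4 has made at the transition state of the fluoro member, 36%, is smaller than that at the transition state of the dimethylcarbamoyl member, 44%.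

Then the other breaking bond, C9-C3, between the two methylene carbons. Here the calculation has it that C9-C3 at the transition state of the dimethylcarbamoyl member, 2.44 Å, is shorter than that bond at the transition state of the fluoro member, 2.48 Å. Its share of change comes next. The share of its change in bond order that C9-C3 has made at the transition state of the fluoro member, 65%, and that at the transition state of the dimethylcarbamoyl member, 67%, are about the same. I take that as the finding for this bond.

Which bond is further along within each member? I check them in turn. C9-C3 is further along than C5-C4 at the transition state of the fluoro member. At the transition state of the dimethylcarbamoyl member, C5-C4 is less advanced than C9-C3. Where on the path do these saddle points stand? The transition state is central in both members.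

Next, the end of the step: two separate molecules against the ring. In the calculation, the reaction energy in electronic energy between the separate, relaxed molecules of the two sides at ωB97M-V/def2-TZVP//B3LYP-D3(BJ)/def2-SVP in the gas phase for the dimethylcarbamoyl member, 29.2 kcal/mol, is higher than that for the fluoro member, 23.3 kcal/mol.

Does the barrier go along with the C5-C4 distance at the transition state?

In this pair the lower barrier in electronic energy above the reactant at its lowest located minimum at ωB97M-V/def2-TZVP//B3LYP-D3(BJ)/def2-SVP in the gas phase goes with the longer C5-C4 distance at the transition state.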